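Of the bonds to be made and broken in `C1COC([C@H:1]2[O:6][O:7][O:5][CH2:9]2)O1>>[O:5]=[CH2:9].C1COC(/[CH:1]=[O+:6]\[O-:7])O1`, C1-C9 and O7-O5 break and none forms. The step drawn here, read from left to right, is a cycloreversion of a primary ozonide to a carbonyl oxide and a carbonyl compound.

No pair of atoms that stands apart in the reactant ends up bonded in the products. The other changes lie in bonds that are already present: C1-O6 rises to a double bond, and O5-C9 rises to a double bond.

The reactant, `C1COC([C@@H:1]2[CH2:9][O:5][O:7][O:6]2)O1`, holds two five-membered rings joined by a single carbon-carbon bond. One ring consists of two carbons and an unbroken chain of three oxygens; the other is a dioxolane, with three carbons and two oxygens. The reacting ring runs C1, O6, O7, O5, C9 and closes back on C1.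

The groups on its two carbons differ. C1 carries one hydrogen and the dioxolane ring, attached through the ring carbon that stands between the two ring oxygens. That neighbouring carbon bears two oxygens and one hydrogen. C9 is a methylene end, with two hydrogens and no other group. O6, O7 and O5 carry no substituent. As drawn, C1 is a stereocentre in the reactant.

Cutting C1-C9 and O7-O5 divides the reacting ring into two fragments. C9 leaves with O5 as formaldehyde, `C=O`. C1 keeps O6 and O7 in the carbonyl oxide `[O-:7]/[O+:6]=[CH:1]\C1OCCO1`, and the dioxolane ring stays on C1. In that product O6 carries a formal positive charge and O7 a formal negative charge, whereas the reactant and formaldehyde carry no formal charges. O6 and O7 remain joined, so one of the two oxygen-oxygen links of the chain survives. None of the bonds of the dioxolane ring stands among those that change.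

These structures fix the two ends of the step and leave the path between them open. Two bonds break in this one step, and each has its own position at the saddle point. How far have C1-C9 and O7-O5 come there, and where does that place this step among the steps of its class?

Counted from the minimum at the reactant end of the path, the energies are electronic, at B3LYP-D3(BJ)/def2-SVP in the gas phase; how far a bond has come is measured by the share made of its change in Wiberg bond order from end to end of the path. 19.2 kcal/mol up to the saddle point, +4.0 kcal/mol from end to end of the path. At the saddle point C1-C9 measures 1.92 Å (bond order 0.48) and O7-O5 measures 2.16 Å (bond order 0.31). The 32 steps of its class, computed alike, have a median of 54% for how far the two breaking bonds have come at the saddle point, and eight of ten lie between 53% and 58%; here it is 59% on the mean: this step lies at the upper edge of that span. Cut in two at their median reaction energy, -10.1 kcal/mol, these steps part so: the more downhill half has its saddle points at a median of 54%, the other half at 56%: in this class the bonds have come less far at the saddle points of the more downhill steps; this step is of the less downhill half. Three classes computed alike, in the order of their median reaction energies, each with that median and with the median of how far the bonds have come at its saddle points: a 1,3-dipolar cycloaddition of a nitrile sulfide to an alkyne, 205 steps: -75.4 kcal/mol, 18%; this step's class, 32 steps: -10.1 kcal/mol, 54%; a loss of carbon monoxide from a furan-2,3-dione to an alpha-oxoketene, 158 steps: +18.8 kcal/mol, 69%. Over the steps of this step's class the bond in C1-C9's place is the further along at the saddle point in 0 of every 100, the one in O7-O5's place in 91; in 9 the two are level or no call can be made; in this step O7-O5 is the further along.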